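The step as drawn is `C[C:3]([CH3:2])=[C:6](C)[N-:4][N+:5]#[C:8]c1ccc(Cl)cc1>>C[C:3](=[CH2:2])/[C:6](C)=[N:4]\[N:5]=[CH:8]\c1ccc(Cl)cc1`. In the reactant, C8 carries a para-chlorophenyl group and is triply bonded to N5, which bears a formal positive charge. N4, the neighbour of N5, bears a formal negative charge and is singly bonded to C6. C6 carries a methyl group and is doubly bonded to C3. C3 carries two methyl groups: one is unlabelled, and the other has C2 as its carbon and H2 among its hydrogens. As drawn, from left to right, this step is a [1,6] shift of hydrogen from a methyl group, cis to the dipole on the far carbon of the vinyl group, to the nitrile carbon of an N-vinyl nitrile imine, giving an azine. This shift is one of two rival steps of this nitrile imine, and this calculation does not show it to beat the other, ring closure to a 4H-pyrazole. The atoms C2, C3, C6, N4, N5 and C8 form an unbranched chain, with H2 on one end of it in the reactant and on the other end in the product. H2 passes from C2 to C8: H2-C2 breaks and H2-C8 forms. C2-C3 rises to a double bond, and C2 becomes a methylene end with two hydrogens. C3-C6 drops to a single bond. C6-N4 rises to a double bond. N5-C8, a triple bond in the reactant, is a double bond in the product, where C8 carries the former H2 and the para-chlorophenyl group. The formal charges on N4 and N5 are gone from the drawing of the azine, in which no atom bears a formal charge. Reactant and product are isomers. No structure was relaxed in a solvent model: each such model acts on the gas-phase geometries as they are; every barrier is taken from the reactant at its lowest located minimum; barriers are told in electronic energy, at B3LYP-D3(BJ)/def2-SVP. This step has a barrier of 22.6 kcal/mol in the gas phase and one of 22.4 kcal/mol in a conductor-like polarizable continuum model of toluene: the change of medium shifts the barrier by -0.2 kcal/mol. Looking at all 99 counted steps of this class, the median shift of the barrier is -0.3 kcal/mol; eight of ten lie between -0.5 kcal/mol and -0.1 kcal/mol; this step, itself counted, lies within that span. As for a further step of this class, the barrier in the conductor-like model of toluene is estimated as the one in the gas phase less 0.3 kcal/mol, in most cases within 0.2 kcal/mol, the span's greatest distance from the median; the margin is on the shift alone, not on how true the continuum model is; more than half of the median shift is margin here (0.2 kcal/mol of 0.3 kcal/mol): the direction carries to a further step, the size much less so. With this step's own numbers the rule reads 22.6 kcal/mol less 0.3 kcal/mol, or 22.3 kcal/mol, and the calculation in the conductor-like model of toluene has 22.4 kcal/mol; the gap, 0.1 kcal/mol, lies inside the margin; without the 0.3 kcal/mol of the rule the gap is 0.2 kcal/mol.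

How often such an estimate holds was counted on some computed cases of the class; for further cases it may hold less often.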